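The case can be stated from its drawn structures, `C1CC1[N+:1](=[CH2:3])[O-:7].O=C(C(F)(F)F)[CH:9]=[CH2:8]>>O=C(C(F)(F)F)[C@@H:9]1[O:7][N:1](C2CC2)[CH2:3][CH2:8]1`. In `[CH2:3]=[N+:1]([O-:7])C1CC1` the nitrogen N1 carries a cyclopropyl ring, a formally negative oxygen O7 and an unsubstituted methylene carbon C3. In `[CH2:8]=[CH:9]C(=O)C(F)(F)F` the terminal carbon C8 bears only hydrogens, and C9 bears the carbonyl group, which carries the trifluoromethyl group on its other side. C3-C8 forms and O7-C9 forms in the same step. C3-N1 drops to a single bond, and C8-C9 drops to a single bond. The product `O=C([C@H:9]1[CH2:8][CH2:3][N:1](C2CC2)[O:7]1)C(F)(F)F` holds a ring of five atoms with the trifluoroacetyl group on C9, next to O7. The path treated is the endo one, with the enone s-cis.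

The forecaster reasoned that the acyl group and its trifluoromethyl group should make the alkene a strongly electron-poor partner. It reasoned that the cyclopropyl group would help the interaction slightly as a donor away from the new bonds. The barrier was therefore expected to lie below that of a plain alkene. For the reaction energy, the forecaster argued that two sigma bonds would replace two pi bonds and that the charge separation would vanish, so a strongly exothermic step was expected. The forecaster thought that the lost conjugation of the acyl group would cost only a small amount.

What is meant by the barrier needs a convention: the level is ωB97M-V/def2-TZVP//B3LYP-D3(BJ)/def2-SVP in the gas phase and the energies are given in electronic energy, unless something else is named; a barrier is counted from the complex of the two partners. For this saddle point the calculation gives a barrier of 13.1 kcal/mol in electronic energy above the complex of the two partners at ωB97M-V/def2-TZVP//B3LYP-D3(BJ)/def2-SVP in the gas phase. On the height of the climb, the blind forecast of 12.0 kcal/mol for the barrier in electronic energy above the complex of the two partners at ωB97M-V/def2-TZVP//B3LYP-D3(BJ)/def2-SVP in the gas phase came out 1.1 kcal/mol too low, which counts as a hit. The blind forecast of -28.0 kcal/mol for the reaction energy in electronic energy between the minima at the two ends of the path at ωB97M-V/def2-TZVP//B3LYP-D3(BJ)/def2-SVP in the gas phase came out 4.5 kcal/mol too low.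

The remaining variable documented for this case is the level applied to fixed geometries: with the saddle point and the minima on both sides kept as optimised at B3LYP-D3(BJ)/def2-SVP, the barrier in electronic energy above the complex of the two partners in the gas phase comes to 9.4 kcal/mol at B3LYP-D3(BJ)/def2-SVP, 10.2 kcal/mol at B3LYP-D3(BJ)/def2-TZVP, 13.3 kcal/mol at M06-2X/def2-TZVP, 11.5 kcal/mol at ωB97X-D/6-311+G(d,p) and 13.1 kcal/mol at ωB97M-V/def2-TZVP. Against the level of the geometry itself, going from B3LYP-D3(BJ)/def2-SVP to B3LYP-D3(BJ)/def2-TZVP//B3LYP-D3(BJ)/def2-SVP, in electronic energy in the gas phase, moves the barrier, counted from the complex of the two partners, by 0.8 kcal/mol, which counts as about the same. With the next functional, going from B3LYP-D3(BJ)/def2-SVP to M06-2X/def2-TZVP//B3LYP-D3(BJ)/def2-SVP, in electronic energy in the gas phase, raises the barrier, counted from the complex of the two partners, by 3.9 kcal/mol. Finally, going from B3LYP-D3(BJ)/def2-SVP to ωB97X-D/6-311+G(d,p)//B3LYP-D3(BJ)/def2-SVP, in electronic energy in the gas phase, raises the barrier, counted from the complex of the two partners, by 2.1 kcal/mol.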